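`C[CH:5]=[CH2:8].N[CH:7](O)[CH:4](N)O`

Let us start with what the forecaster could see, and what it could not. It had the structures, the list of bonds that change, the level and the medium, and it had no number of the calculation, neither an energy nor a distance.

So we draw what it saw. On one side of the board stands a saturated two-carbon chain, C4 joined to C7, and each of these carbons carries an amino group, a hydroxyl group and one hydrogen: H4 on C4, H7 on C7. Beside it stands a terminal alkene, C5 joined to C8 by a double bond, with a methyl group on C5. Partner A is `N[CH:7](O)[CH:4](N)O`, which bears H4, H7, C4 and C7, and partner B is `[CH2:8]=[CH:5]C`, which bears C5 and C8. H4 has to travel from C4 to C5 and H7 from C7 to C8, and the reacting atoms form a ring of six atoms. C5-H4 and C8-H7 form, H4-C4 and H7-C7 break, C4-C7 rises to a double bond and C5-C8 drops to a single bond.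

The forecaster reasoned that the amino and hydroxyl groups would stabilise the emerging double bond and make the two carbon-hydrogen bonds cheaper to break. It argued that breaking two such bonds at once would still be costly, and that the alkene would exert no particular pull on the incoming hydrogens. The forecaster judged that the stabilised product would keep the barrier beneath that of a transfer between plain hydrocarbons. It reasoned that the methyl group would make C5 the less willing end, so that H7 should reach C8 ahead of H4 reaching C5. The forecaster expected C8-H7 to be fairly short at the saddle point. It expected H4-C4 to be the less stretched of the two breaking bonds. The forecaster concluded that a downhill step with its bonds partly made and partly broken would have a central transition state.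

Now to the optimised structure, beginning with the hydrogen on C4. The path begins with an H4-C4 distance of 1.10 Å at the reactant end of the path, and at the saddle point we find an H4-C4 distance of 1.31 Å at the transition state. The forecast of 1.32 Å for H4-C4 was 0.01 Å too long, which counts as a hit.

Next we move across the ring to the bond forming at C8. The path ends with a C8-H7 distance of 1.10 Å at the product end of the path, and the saddle point has a C8-H7 distance of 1.31 Å at the transition state. The forecast of 1.45 Å for C8-H7 was 0.14 Å too long.

That leaves the other two bonds of the ring. C5-H4 at the transition state, 1.44 Å, is longer than C8-H7, 1.31 Å, and H7-C7 at the transition state, 1.45 Å, is longer than H4-C4, 1.31 Å.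

Distances are one measure, and we want a second one beside them. For that purpose, by bond order is meant the Wiberg bond order in the IAO basis, by charge the IAO charge. The two bonds being made carry a C5-H4 bond order of 0.41 at the transition state and a C8-H7 bond order of 0.55. The two being broken carry an H4-C4 bond order of 0.52 and an H7-C7 bond order of 0.39. Between the carbons of each partner we write a C4-C7 bond order of 1.17 and a C5-C8 bond order of 1.31. On average the four forming and breaking bonds stand at 51% of their change in bond order, and the calculation adds a synchronicity of 0.90 at the transition state. Along the path the bonds change in one stage. On the place of the saddle point along that path, the blind forecast that the transition state would be central holds: the saddle point is central.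

Does charge pass between the two molecules on the way to that point? Partner A has given up 0.13 e of charge at the transition state, and partner B has taken up 0.13 e of charge at the transition state.

Only now do we put energies on the board. Unless something else is named, an energy here is an electronic energy at B3LYP-D3(BJ)/def2-SVP in the gas phase, and a barrier is counted from the separated molecules. Between the two sides of the equation stands a -3.4 kcal/mol reaction energy in electronic energy between the separate, relaxed molecules of the two sides at B3LYP-D3(BJ)/def2-SVP in the gas phase. Next comes the cost of bringing each molecule into its saddle-point shape: the electronic distortion energy of partner A at B3LYP-D3(BJ)/def2-SVP in the gas phase, 56.0 kcal/mol, is larger than that of partner B, 17.3 kcal/mol. Against that cost we set an electronic interaction energy of -26.1 kcal/mol between the two distorted partners at the transition state at B3LYP-D3(BJ)/def2-SVP in the gas phase. The height of the saddle point comes out as a barrier in electronic energy above the separated molecules at B3LYP-D3(BJ)/def2-SVP in the gas phase that comes to 47.2 kcal/mol. The blind forecast of 28.0 kcal/mol for the barrier in electronic energy above the separated molecules at B3LYP-D3(BJ)/def2-SVP in the gas phase was 19.2 kcal/mol too low. With the geometries unchanged, a better level, ωB97M-V/def2-TZVP, gives this step a barrier of 58.7 kcal/mol.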